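`CO[C@H:7]1[CH2:5][C:9](C(F)(F)F)=[N:6]1>>CO/[CH:7]=[N:6]/[C:9](C(F)(F)F)=[CH2:5]`

`COC(=O)c1ccc([C@@H:7]2[CH2:5][C:9](C(F)(F)F)=[N:6]2)cc1>>COC(=O)c1ccc(/[CH:7]=[N:6]/[C:9](C(F)(F)F)=[CH2:5])cc1`

Each of the two reactions drawn here, read from left to right, is a four-electron ring opening of a 1-azetine.

Both reactions share one reacting core: a four-membered ring whose atoms run C5, C9, N6, C7 and back to C5, with a double bond between C9 and N6. C5 is a methylene carbon, and C9 carries a trifluoromethyl group. C7 is a stereocentre that bears one hydrogen and the group that tells the two members apart. In the methoxy member and in the 4-(methoxycarbonyl)phenyl member alike, C5-C7 breaks and the ring opens. C5-C9 rises to a double bond. N6-C7 rises to a double bond. C9-N6 drops to a single bond. The one group that is changed sits on C7, an atom of the reacting core that is involved in two of these bond changes. The methoxy member has the oxygen of a methoxy group bonded directly to C7. The 4-(methoxycarbonyl)phenyl member has a benzene ring bonded directly to C7 through one ring carbon, and its methyl ester stands on the ring carbon para to C7, outside the reacting core. Each product is an open-chain isomer of its reactant, with a terminal methylene at C5. The trifluoromethyl group stays on C9, and the hydrogen and the varied group stay on C7, which is no longer a stereocentre. Both products are drawn with the varied group and C9 trans across N6-C7.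

Each structure is the one optimised in the gas phase, with the solvent model added by a single-point calculation; two barriers that lie 1.0 kcal/mol or less apart count as too close to call; the numbers compared are electronic energies at B3LYP-D3(BJ)/def2-SVP; a barrier means, for both members, the height above the reactant at its lowest located minimum. In the gas phase the calculation gives 21.5 kcal/mol for the methoxy member and 26.2 kcal/mol for the 4-(methoxycarbonyl)phenyl member; between the two lies a gap of 4.7 kcal/mol, the methoxy member being the lower. In a conductor-like polarizable continuum model of toluene the barrier is 21.5 kcal/mol for the methoxy member and 26.4 kcal/mol for the 4-(methoxycarbonyl)phenyl member; the gap is 4.9 kcal/mol, and the lower barrier is the methoxy member's. The barriers move by 0.0 kcal/mol for the methoxy member and by +0.2 kcal/mol for the 4-(methoxycarbonyl)phenyl member between the gas phase and the conductor-like model of toluene; with its sign, as the 4-(methoxycarbonyl)phenyl member's barrier less the methoxy member's, the gap reads +4.7 kcal/mol and then +4.9 kcal/mol: a move of 0.2 kcal/mol. Over 399 counted pairs, made of 336 reactions of this class, 0.2 kcal/mol is the median size of a barrier's move and 0.2 kcal/mol that of a gap's; eight of ten gaps move by 0.5 kcal/mol or less; the order that is called in the gas phase, in 266 pairs, stands in the conductor-like model of toluene in 256, is turned round in none and is too close to call in 10; this pair is among those counted. As for a further pair of this class, the gap in the gas phase stands for the gap in the conductor-like model of toluene, give or take 0.5 kcal/mol in eight cases of ten; the barriers themselves move no further in this class: 0.2 kcal/mol in the median against 0.2 kcal/mol; these numbers leave aside how near the continuum model comes to the truth. This pair's own move of the gap, 0.2 kcal/mol, lies within the 0.5 kcal/mol that covers eight cases of ten; the order of the two holds, with the methoxy member the lower in the gas phase as in the conductor-like model of toluene.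

How often such an estimate holds was counted on some computed cases of the class; for further cases it may hold less often.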